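Which bonds have to be broken and which made, when you read this step atom by atom: `CCC[C:6]1=[CH:8][CH2:1][S:2](=O)(=O)[CH2:10][CH:9]=[C:3]1C>>CCC/[C:6]([CH:8]=[CH2:1])=[C:3](\C)[CH:9]=[CH2:10].O=[S:2]=O`? The step drawn here, read from left to right, is a cheletropic loss of sulfur dioxide from a 2,7-dihydrothiepine 1,1-dioxide to a hexa-1,3,5-triene whose middle double bond is cis along the chain. In the triene that forms, the chain runs cis through the middle double bond, so the two other groups on that bond, one of them a methyl group, stand cis to each other; whether the bond is labelled E or Z depends only on the priority ranks of its groups. You start with the two bonds that are lost, C1-S2 and C10-S2. What do you have on the left? One molecule, a seven-membered ring of six carbons and one sulfur, with two double bonds between ring carbons and two oxygen atoms doubly bonded to the sulfur. And on the right? Two molecules: the triene, whose main chain runs C1, C8, C6, C3, C9, C10, and sulfur dioxide, in which S2 keeps both of its oxygens. Which bonds are new on the product side? You get three new double bonds between atoms that were already neighbours: C1-C8 rises to a double bond, C6-C3 rises to a double bond, and C9-C10 rises to a double bond. Meanwhile, C8-C6 drops to a single bond and C3-C9 drops to a single bond. What sits at these atoms? C1 and C10 are methylene carbons, each with two hydrogens, and C8 and C9 carry one hydrogen apiece. C6 bears a propyl group and C3 a methyl group. One set of geometries, optimised at B3LYP-D3(BJ)/def2-SVP, serves both levels; electronic energies in the gas phase are used throughout; each reaction energy is taken between the separate, relaxed molecules of the two sides. This step's reaction energy is 17.6 kcal/mol at B3LYP-D3(BJ)/def2-SVP and 20.9 kcal/mol at B3LYP-D3(BJ)/def2-TZVP; that is a shift of +3.3 kcal/mol. For this class (137 counted steps), the shift has its median at +3.2 kcal/mol; +1.7 kcal/mol to +3.9 kcal/mol holds eight of ten; this step, one of those counted, lies inside that span. On a further step of the class, the estimate of the reaction energy at B3LYP-D3(BJ)/def2-TZVP is the value at B3LYP-D3(BJ)/def2-SVP plus 3.2 kcal/mol, allowing 1.5 kcal/mol (how far that span reaches from its median); the margin tells how well the one level can stand in for the other in this class, not how accurate either is. For this step the rule yields 17.6 kcal/mol plus 3.2 kcal/mol, that is 20.8 kcal/mol; at B3LYP-D3(BJ)/def2-TZVP the calculation gives 20.9 kcal/mol; the difference, 0.1 kcal/mol, is inside the margin.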